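Which bonds are made and broken in `C[C:4](=[CH2:7])[CH2:9][S@:1](C)=[N:5]C(=O)c1ccco1>>C[C:4]([CH2:7][N:5](C(=O)c1ccco1)[S:1]C)=[CH2:9]`, what stands at the reacting atoms on each side, and what carries over to a further step of the class?

The step drawn here, read from left to right, is a [2,3] rearrangement of an allyl sulfilimine to an N-allyl sulfenamide.

The new bond is C7-N5, and C9-S1 is lost. C7-C4 drops to a single bond, and C4-C9 rises to a double bond. The reactant is a sulfilimine. Its sulfur, S1, is drawn with a defined configuration and three partners: a methyl group, the methylene carbon C9 and, through a double bond, the nitrogen N5. C9 is joined to C4, which also bears a methyl group and the terminal methylene C7. N5 carries an acyl group, and the carbonyl carbon of that group stands on a furan ring. The ring has five atoms, and the attachment is at a carbon next to the ring oxygen. The product is a sulfenamide. Its nitrogen N5 has three single bonds: to the methylene carbon C7, to the carbonyl carbon and to S1. S1 has two partners, N5 and the methyl group. C4 carries C7, its methyl group and the terminal methylene C9.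

Electronic energies in the gas phase are used throughout; a reaction energy is the difference between the reactant and the product, each at its lowest located minimum; the geometries come from B3LYP-D3(BJ)/def2-SVP and stay the same at both levels. For this step the calculation gives a reaction energy of -18.4 kcal/mol at M06-2X/def2-TZVP and of -17.3 kcal/mol at ωB97M-V/def2-TZVP; the shift is +1.1 kcal/mol. For this class (70 counted steps), the same change of level shifts the reaction energy by +1.2 kcal/mol in the median, by +0.4 kcal/mol to +1.8 kcal/mol in eight of ten; this step is among those counted and lies inside that span. On a further step of the class, the class's rule gives that step's reaction energy at ωB97M-V/def2-TZVP as the one at M06-2X/def2-TZVP plus 1.2 kcal/mol, with a margin of 0.8 kcal/mol, as far as that span reaches from the median; the margin is on the shift between the two levels alone, not on how accurate either level is; a margin of more than half the median (0.8 kcal/mol on 1.2 kcal/mol) leaves the sign of the shift settled in eight cases of ten and its size open between +0.4 kcal/mol and +1.8 kcal/mol: what carries over is which way, not how far. For this step the rule yields -18.4 kcal/mol plus 1.2 kcal/mol, that is -17.2 kcal/mol; the calculation at ωB97M-V/def2-TZVP has -17.3 kcal/mol, a gap of 0.1 kcal/mol, inside the margin; the rule aside, 1.1 kcal/mol separates the value at M06-2X/def2-TZVP from the value at ωB97M-V/def2-TZVP.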